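Bonds to make and break in `C[C:1](Cl)=[C:7]=O.CC(C)[C:6](C)=[C:9]=O>>CC(C)[C@@:6]1(C)[C:7](=O)[C@:1](C)(Cl)[C:9]1=O`: C1-C9 and C7-C6 are the two to make, and the list of bonds to break outright is empty. The step drawn here, read from left to right, is a [2+2] cycloaddition of two ketenes to a cyclobutane-1,3-dione.

Now the partners, one at a time. The left-hand molecule, `C[C:1](Cl)=[C:7]=O`, is a ketene whose terminal carbon C1 bears a methyl group and a chlorine atom. C1 is doubly bonded to C7, and C7 is the carbonyl carbon of that ketene. The right-hand molecule, `CC(C)[C:6](C)=[C:9]=O`, is a ketene too. Its terminal carbon C6 bears a methyl group and an isopropyl group, and it is doubly bonded to C9, the carbonyl carbon of this partner. Note for later: C1 and C6 each carry two substituents and no hydrogen, and the two substituents differ on each.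

The pairing is crossed, and that is the thing to get straight when redrawing this. Each terminal carbon bonds to the carbonyl carbon of the other ketene: C1-C9 forms between the chlorine-bearing carbon and the carbonyl carbon of the second partner, and C7-C6 forms between the carbonyl carbon of the chlorinated partner and the isopropyl-bearing carbon. C1-C7 drops to a single bond. C6-C9 drops to a single bond. The carbon-oxygen double bonds at C7 and C9 stay as drawn, and the chlorine stays on C1.

New in `CC(C)[C@@:6]1(C)[C:7](=O)[C@:1](C)(Cl)[C:9]1=O` is a four-membered carbon ring in which the two ketone carbons C7 and C9 alternate with C1 and C6, and both C1 and C6 are now drawn as stereocentres.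

Both barriers are electronic energies in the gas phase, counted from the separated molecules, on geometries from B3LYP-D3(BJ)/def2-SVP. This step's barrier is 24.3 kcal/mol at B3LYP/def2-SVP and 15.9 kcal/mol at B3LYP-D3(BJ)/def2-SVP: it moves by -8.4 kcal/mol. The class's own record, 99 steps computed alike: a median move of -6.1 kcal/mol, eight of ten from -8.0 kcal/mol to -4.8 kcal/mol: this step lies under the lower end of that span. Add the class's median to a barrier at B3LYP/def2-SVP: in eight of ten or more of these steps the sum lay within 1.9 kcal/mol of the barrier at B3LYP-D3(BJ)/def2-SVP; on a next step of the class allow for as much. For this step the sum is 18.2 kcal/mol and the barrier at B3LYP-D3(BJ)/def2-SVP 15.9 kcal/mol: 2.3 kcal/mol apart, outside the allowance; without the median added the miss is 8.4 kcal/mol; this step is one of the 99 steps counted.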